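How much does the barrier of this step depend on the level of theory?

Begin with the ring of atoms in which the bonds change, and with the step as drawn: `C[CH:6]=[N+:8]=[N-:9].Fc1cccc(C[C:7]#[CH:2])c1>>C[C@@H:6]1[N:8]=[N:9][C:7](Cc2cccc(F)c2)=[CH:2]1`. At the saddle point the reacting atoms C6, N8, N9, C7 and C2 form a ring of five atoms. Look at the two partners. In `C[CH:6]=[N+:8]=[N-:9]`, C6 carries a methyl group and one hydrogen and is joined to N8, which bears the formal positive charge, while the end atom N9 bears the formal negative charge. In `[CH:2]#[C:7]Cc1cccc(F)c1`, C7 and C2 are joined by a triple bond; C2 is the end carbon with its hydrogen, and C7 carries the methylene link to the fluorinated benzene ring. Two bonds form: C6-C2 and N9-C7. C6-N8 drops to a single bond, and the triple bond C2-C7 becomes a double bond. In `C[C@H:6]1[CH:2]=[C:7](Cc2cccc(F)c2)[N:9]=[N:8]1`, N8 and N9 are joined by a double bond. The step drawn here, read from left to right, is a 1,3-dipolar cycloaddition of a diazo compound to an alkyne.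

The saddle point and the minima on both sides were optimised at B3LYP-D3(BJ)/def2-SVP. On those geometries, M06-2X/6-311+G(d,p) and M06-2X/def2-TZVP are single points. Two questions are open. What does each single point do to the barrier, and how high is the barrier at each level? For all that comes next, unless the sentence names something else, read every energy as electronic energy at B3LYP-D3(BJ)/def2-SVP in the gas phase and every barrier as measured from the complex of the two partners.

Take the two single points one basis set after the other, starting with the shifts. With B3LYP-D3(BJ)/def2-SVP as the reference, M06-2X/6-311+G(d,p)//B3LYP-D3(BJ)/def2-SVP gives a barrier, counted from the complex of the two partners, that is 2.6 kcal/mol higher, in electronic energy in the gas phase. For the second single point, with B3LYP-D3(BJ)/def2-SVP as the reference, M06-2X/def2-TZVP//B3LYP-D3(BJ)/def2-SVP gives a barrier, counted from the complex of the two partners, that is 3.0 kcal/mol higher, in electronic energy in the gas phase.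

Now the barriers, in the same order of levels. The level of the geometries gives a barrier of 18.5 kcal/mol in electronic energy above the complex of the two partners at B3LYP-D3(BJ)/def2-SVP in the gas phase. The first single point comes to a barrier of 21.1 kcal/mol in electronic energy above the complex of the two partners at M06-2X/6-311+G(d,p)//B3LYP-D3(BJ)/def2-SVP in the gas phase. The second single point comes to a barrier of 21.5 kcal/mol in electronic energy above the complex of the two partners at M06-2X/def2-TZVP//B3LYP-D3(BJ)/def2-SVP in the gas phase.

What separates the two ends of the path, once the new ring of `C[C@H]1C=C(Cc2cccc(F)c2)N=N1` is closed? The level of the geometries gives a reaction energy of -49.8 kcal/mol in electronic energy between the minima at the two ends of the path at B3LYP-D3(BJ)/def2-SVP in the gas phase. The first single point comes to a reaction energy of -50.7 kcal/mol in electronic energy between the minima at the two ends of the path at M06-2X/6-311+G(d,p)//B3LYP-D3(BJ)/def2-SVP in the gas phase. The second single point comes to a reaction energy of -49.3 kcal/mol in electronic energy between the minima at the two ends of the path at M06-2X/def2-TZVP//B3LYP-D3(BJ)/def2-SVP in the gas phase.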